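Reading the groups off the drawing `O=[S:8]1(=O)[CH2:9][C:5](F)=[CH:2][C@H:4]1c1ccccc1>>O=[S:8]=O.F[C:5](=[CH2:9])/[CH:2]=[CH:4]\c1ccccc1`: C4, bonded to S8, carries the phenyl group and one hydrogen and is the stereocentre of the molecule; C9, the other ring neighbour of S8, is a bare methylene. The fluorine sits on C5, right next to C9, and C5 is double-bonded to C2, which carries one hydrogen. S8 carries two doubly bonded oxygens and nothing else outside the ring. Worth noting for later: the starting molecule is a five-membered ring of one sulfur and four carbons, with one carbon-carbon double bond.

C9-S8 and C4-S8 break, and the sulfur leaves with its two oxygens as sulfur dioxide. In the carbon chain left behind, C9-C5 rises to a double bond, C2-C4 rises to a double bond, and C5-C2 drops to a single bond. The organic product is an open-chain diene with a terminal methylene at C9, and its C2-C4 double bond is in the (Z) form as drawn. The stereocentre is gone: C4 is now a double-bond carbon bearing the phenyl group and one hydrogen.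

34 reactions that we have computed ourselves make up a card (the numbers of one class's reactions, counted together) of this reaction's class: each is, as drawn, a cheletropic loss of sulfur dioxide from a 3-sulfolene to a diene; all of them start from a 2-methyl-3-sulfolene with a group at position 3, or a 2-phenyl-3-sulfolene with a group at position 3 or 4; of each the card counts the path that forms the new stereogenic double bond in the (Z) form. Electronic energies throughout, at ωB97M-V/def2-TZVP//B3LYP-D3(BJ)/def2-SVP in the gas phase; barriers are measured from the minimum at the reactant end of the path. The card's barriers: median 33.0 kcal/mol; eight in ten from 31.9 kcal/mol to 37.2 kcal/mol. How far the median of the others carries as an estimate, the members show: left out in turn and given it, they are missed by 1.5 kcal/mol on the mean; for 74% of them it lies within two kcal/mol. Without this reaction in the count the card's median, its estimate, is 33.0 kcal/mol. 32.4 kcal/mol is the barrier from this reaction's own calculation. This barrier lies inside the span in which eight of ten of the card's barriers lie. Estimate and calculation lie 0.6 kcal/mol apart, the estimate too high; on the mean the card errs by 1.5 kcal/mol, so this miss is the smaller. The two breaking bonds go by length on the card: the shorter of each reaction with the shorter ones, the longer with the longer; at the saddle point, eight of ten of the card's reactions show the shorter breaking bond (C9-S8 here) at 2.17 Å to 2.29 Å; estimate 2.21 Å, calculation 2.17 Å; eight of ten of the card's reactions show the longer breaking bond (C4-S8 here) at 2.36 Å to 2.52 Å; estimate 2.41 Å, calculation 2.50 Å.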